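Take the ring of five atoms in which the bonds change at the transition state, and find its members in the reaction as drawn: `CC(C)/[CH:2]=[S+:5]/[O-:9].CC(=O)[C:6](C)=[CH2:7]>>CC(=O)[C@:6]1(C)[O:9][S:5][C@@H:2](C(C)C)[CH2:7]1`. Which atoms are they? Three come from the left-hand partner, C2, S5 and O9, and two come from the ketone partner, C6 and C7.

Look at the three-atom chain. C2 carries a hydrogen and the isopropyl group, and it is drawn with a double bond to S5. S5 bears a formal plus charge, and O9, held to S5 by a single bond, bears a formal minus charge. Now the other partner. C7 is a methylene end, doubly bonded to C6, and C6 carries a methyl group and an acetyl group.

What can these two pieces do to each other? The chain has two ends, C2 and O9, and the double bond has two carbons, C6 and C7. The labels tell you how they pair: the methylene end goes to carbon, and the substituted carbon goes to oxygen. Two bonds form in this step, C2-C7 and O9-C6. C2-S5 drops to a single bond, and C7-C6 drops to a single bond. S5-O9 is drawn as a single bond on both sides.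

What do you get? The product is `CC(=O)[C@@:6]1(C)[CH2:7][C@H:2](C(C)C)[S:5][O:9]1`. Walk round its five-membered ring: C6, O9, S5, C2, C7, and back to C6. S5 is now bonded to C2 and O9, and neither S5 nor O9 bears a formal charge. C2 keeps its hydrogen and its isopropyl group. C6 now holds O9, C7, the methyl group and the acetyl group, and the carbonyl of that acetyl group stays as drawn. The changes belong to one step, through a transition state that is exo and has the acetyl carbonyl s-cis to the reacting C7-C6 double bond.

How high is the barrier to that transition state?

Each number in a solvent rests on single points at the gas-phase geometries, in electronic energy at B3LYP-D3(BJ)/def2-SVP, and is set against the gas phase; the barrier is counted from the complex of the two partners; up to 0.5 kcal/mol counts as about the same. The calculation gives this step a barrier of 12.6 kcal/mol in the gas phase. For acetonitrile, the conductor-like model lowers the barrier by 1.3 kcal/mol; SMD lowers it by 1.7 kcal/mol. For toluene, the conductor-like model lowers the barrier by 0.7 kcal/mol; SMD lowers it by 0.9 kcal/mol. Of the two solvents in the conductor-like model, acetonitrile gives the lower barrier, by 0.6 kcal/mol. Charges are IAO charges. The labelled atoms are C2 and S5 of the chain's double bond, O9 on S5, and C6 and C7 of the ketone partner's double bond; at them C2-C7 and O9-C6 form, and C2-S5 and C7-C6 each drop to a single bond. At the transition state the labelled atoms bear 0.34 e less charge, signs aside, than at the reactant end of the path. In every 100 steps computed alike whose labelled atoms bear over 0.10 e less charge, signs aside, at the transition state, acetonitrile in the conductor-like model lowers the barrier in 30, raises it in 35 and leaves it about the same in 35: this step belongs to the 30 with the lower barrier; in SMD acetonitrile lowers this step's barrier. On the same geometries the more reliable ωB97M-V/def2-TZVP gives this step a gas-phase barrier of 19.9 kcal/mol.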